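The first thought on seeing `Clc1ccc([C:7]2=[C:4](Cl)[C@H:5]3CC[C@@H:3]2[C:8]3=[O:1])cc1>>[O+:1]#[C-:8].Clc1ccc([C:7]2=[CH:3]CC[CH:5]=[C:4]2Cl)cc1` goes to the one-carbon bridge that carries the ketone. As drawn, from left to right, this step is a cheletropic loss of carbon monoxide from a cyclic ketone to a diene. C8 holds the oxygen O1 and is bonded to the two bridgeheads, C3 and C5. C7 carries the chloroaryl group and C4 carries a chlorine, and these two carbons share the ring double bond. C3 is bonded to C7, and C5 is bonded to C4. On the product side stand carbon monoxide, `[C-:8]#[O+:1]`, and the diene `Cl[C:4]1=[CH:5]CC[CH:3]=[C:7]1c1ccc(Cl)cc1`, whose ring has six members. Two bonds break, C5-C8 and C3-C8. C5-C4 rises to a double bond, C7-C3 rises to a double bond, C8-O1 rises to a triple bond, and C4-C7 drops to a single bond.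

The forecaster pictured both bridge bonds breaking in one motion. It reasoned that a conjugated diene and a very stable small molecule would give the step a strong push. It concluded that the transition state would come early, with the ring still bicyclic in shape and the breaking bonds stretched only in part. The forecaster judged that bridged enones lose carbon monoxide easily, and it expected the aryl group to ease the step further. The forecaster reasoned that stretching C5-C8 would put allylic character on C5 and C7, where the chloroaryl group could spread it. Stretching C3-C8 would instead place that character on C3 and C4, with only the chlorine to help. The forecaster expected C5-C8 to be the longer of the two at the transition state.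

On the energies, the level is ωB97M-V/def2-TZVP//B3LYP-D3(BJ)/def2-SVP in the gas phase and the energies are given in electronic energy, unless something else is named; a barrier is counted from the reactant at its lowest located minimum. The step costs a barrier of 38.8 kcal/mol in electronic energy above the reactant at its lowest located minimum at ωB97M-V/def2-TZVP//B3LYP-D3(BJ)/def2-SVP in the gas phase. The blind forecast of 17.0 kcal/mol for the barrier in electronic energy above the reactant at its lowest located minimum at ωB97M-V/def2-TZVP//B3LYP-D3(BJ)/def2-SVP in the gas phase was 21.8 kcal/mol too low. The balance of the whole step is a reaction energy in electronic energy between the separate, relaxed molecules of the two sides at ωB97M-V/def2-TZVP//B3LYP-D3(BJ)/def2-SVP in the gas phase that comes to 9.2 kcal/mol. The forecaster's guess of a strong push from the products does not hold in electronic energy at this level: the step is uphill.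

Next comes the geometry of the bridge. The ketone has a C5-C8 distance of 1.55 Å at the reactant end of the path and a C3-C8 distance of 1.54 Å. At the top of the path the bridge shows a C5-C8 distance of 2.16 Å at the transition state. The forecast of 2.15 Å for C5-C8 was 0.01 Å too short, which counts as a hit. The other bridge bond shows a C3-C8 distance of 2.05 Å. The forecast of 2.05 Å for C3-C8 was exactly right, which counts as a hit.

For the bonding, by bond order is meant the Wiberg bond order in the IAO basis, by charge the IAO charge, at B3LYP-D3(BJ)/def2-SVP. The two bridge bonds keep C5-C8 with a bond order of 0.36 at the transition state and C3-C8 with a bond order of 0.42. In the ring the saddle point has C5-C4 with a bond order of 1.39, C7-C3 with a bond order of 1.33 and C4-C7 with a bond order of 1.33. The departing carbonyl unit has C8-O1 with a bond order of 2.23. Its carbon starts with a charge of 0.40 e on C8 at the reactant end of the path and then shows a charge of 0.19 e on C8 at the transition state. The bridgehead on the chlorine side starts with a charge of -0.16 e on C5 at the reactant end of the path and then shows a charge of -0.13 e on C5 at the transition state. The bridgehead on the aryl side starts with a charge of -0.15 e on C3 at the reactant end of the path and then shows a charge of -0.10 e on C3 at the transition state.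

How far along is the step at its top? The path has a single stage. C5-C8 stands at 60% of its change in bond order at the transition state, and C3-C8 stands at 54% of its change in bond order. The two breaking bonds have made 57% of their change in bond order on average, with a synchronicity of 0.94 at the transition state. The blind forecast that the transition state would be early does not hold: the transition state is central.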